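Start with what hangs on the reacting atoms. In the diazo compound `C[C:4](C)=[N+:3]=[N-:1]`, C4 carries two methyl groups and N1, at the other end of the chain, carries no group at all. In the alkyne `C[C:7]#[C:9]CO`, C7 carries a methyl group and C9 a hydroxymethyl group. The whole reaction as drawn is `C[C:4](C)=[N+:3]=[N-:1].C[C:7]#[C:9]CO>>C[C:4]1(C)[N:3]=[N:1][C:7](C)=[C:9]1CO`.

As drawn, from left to right, this step is a 1,3-dipolar cycloaddition of a diazo compound to an alkyne.

Two bonds form. C4-C9 joins the dimethyl carbon of the diazo compound to the alkyne carbon that bears the hydroxymethyl group, and N1-C7 joins the end nitrogen to the alkyne carbon that bears the methyl group. C4-N3, double in the diazo compound, drops to a single bond. C9-C7, triple in the alkyne, is a double bond in the product `C[C:7]1=[C:9](CO)[C:4](C)(C)[N:3]=[N:1]1`. The diazo compound is drawn with a formal plus on N3 and a formal minus on N1; the product is drawn with no formal charges. Its ring has five atoms, in the sequence C4, N3, N1, C7, C9. The hydroxymethyl group on C9 stands next to the dimethyl carbon C4, and the methyl group on C7 stands next to N1.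

The zero of every barrier is the separated molecules; a solvent model enters by single points alone, on the geometries optimised in the gas phase; the barriers told here are electronic energies, all at B3LYP-D3(BJ)/def2-SVP. This step's barrier is 10.8 kcal/mol in the gas phase and 11.5 kcal/mol in a conductor-like polarizable continuum model of toluene: the change of medium shifts the barrier by +0.7 kcal/mol. In the class as counted, 739 steps, a median shift of +1.0 kcal/mol is found, and a span of +0.1 kcal/mol to +1.7 kcal/mol for eight of ten; this step is one of the counted; it lies within that span. If a further step of this class is in question, add 1.0 kcal/mol to the value in the gas phase, and the result estimates that step's barrier in the conductor-like model of toluene; that estimate has a margin of 0.9 kcal/mol (so far does the span reach from its median); the margin is on the shift alone, not on how true the continuum model is; the margin of this class is larger than half of its median shift (0.9 kcal/mol against 1.0 kcal/mol): in eight of ten counted steps the barrier shifts the same way, by +0.1 kcal/mol at one end and +1.7 kcal/mol at the other, so the class gives the direction and not the size. On the present step 10.8 kcal/mol plus 1.0 kcal/mol comes out at 11.8 kcal/mol, while the conductor-like model of toluene gives 11.5 kcal/mol, and that leaves 0.3 kcal/mol, inside the margin; had nothing been added, 0.7 kcal/mol would lie between the two.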